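The forecaster could see the structures and the bonds that change, and it could see no number of the calculation. Here is the step as drawn: `C[C:9]([O:5][C@H:4](c1ccc(O)cc1)[CH:6]=[CH2:3])=[CH2:7]>>C[C:9](=[O:5])[CH2:7][CH2:3]/[CH:6]=[CH:4]\c1ccc(O)cc1`. As drawn, from left to right, this step is a Claisen-type [3,3]-sigmatropic rearrangement of an allyl vinyl or allyl aryl ether, sulfide or amine.

Reading the drawing is the easy part. C4 carries the para-hydroxyphenyl ring and the vinyl group made of C6 and C3, and it is bonded to O5. O5 is bonded to C9, which carries a methyl group and the methylene end C7. The chain C7, C9, O5, C4, C6, C3 therefore has a double bond at each end. The C7-C3 bond forms and the O5-C4 bond breaks. C9-O5 rises to a double bond, and so does C4-C6. C7-C9 drops to a single bond, and so does C6-C3. The product is a methyl ketone with a cis alkene joined to the aromatic ring.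

The forecaster reasoned that the electron-rich aryl group on C4 would stabilise positive or radical character at the carbon giving up its oxygen. It reasoned that this would give a looser transition state, with the O5-C4 bond already long and the C7-C3 bond still far from formed. The forecaster expected the C7-C3 distance to be the greater of the two. The forecaster judged that the cis product would force the aryl group into a pseudoaxial position of the chair, at some cost to the barrier. It reasoned that aryl conjugation and the help at C4 would pull the other way, lowering the barrier below that of the unsubstituted allyl vinyl ether. The forecaster settled on one figure for the barrier from that balance, as a chemist would before running anything. The forecaster concluded that the transition state would be early, since the step would be strongly exothermic and the forming bond would still be long.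

Now for the height of the climb. Unless something else is named, an energy here is an electronic energy at ωB97M-V/def2-TZVP on geometries from B3LYP-D3(BJ)/def2-SVP in the gas phase and a barrier is counted from the reactant at its lowest located minimum. The calculation gives a 31.8 kcal/mol barrier at ωB97M-V/def2-TZVP//B3LYP-D3(BJ)/def2-SVP in the gas phase, in electronic energy, above the reactant at its lowest located minimum. The blind forecast of 28.0 kcal/mol for the barrier in electronic energy above the reactant at its lowest located minimum at ωB97M-V/def2-TZVP//B3LYP-D3(BJ)/def2-SVP in the gas phase was 3.8 kcal/mol too low. The far end of the step lies at a reaction energy of -20.2 kcal/mol at ωB97M-V/def2-TZVP//B3LYP-D3(BJ)/def2-SVP in the gas phase, in electronic energy, between the reactant and the product, each at its lowest located minimum.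

Next comes the saddle point itself. The optimised structure has a chair for the ring of six atoms at the transition state, with a single imaginary frequency of 357i cm-1. The path has a single stage.

The carbon-oxygen bond starts out with O5-C4 at 1.44 Å at the reactant end of the path, and the saddle point has O5-C4 at 1.95 Å at the transition state. The forecast of 2.05 Å for O5-C4 was 0.10 Å too long, which counts as a hit. The new carbon-carbon bond finishes with C7-C3 at 1.55 Å at the product end of the path, and the saddle point has C7-C3 at 2.46 Å at the transition state. The forecast of 2.35 Å for C7-C3 was 0.11 Å too short, which counts as a hit.

That leaves the question of where along the path this structure stands. By bond order is meant the Wiberg bond order in the IAO basis, by charge the IAO charge, at B3LYP-D3(BJ)/def2-SVP. The two bonds named in the drawing come out with C7-C3 with a bond order of 0.25 at the transition state and O5-C4 with a bond order of 0.41. On the side of the ring that holds C9, the same structure has C9-O5 with a bond order of 1.34 and C7-C9 with a bond order of 1.52. On the side that holds C6, it has C4-C6 with a bond order of 1.30 and C6-C3 with a bond order of 1.62. C7-C3 has made 26% of its change in bond order, and O5-C4 has made 56% of its change in bond order. At the transition state, C7-C3 is less advanced than O5-C4. On average the two forming and breaking bonds stand at 41% of their change in bond order at the transition state. The blind forecast that the transition state would be early does not hold: the transition state is central.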